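`COC(=O)[N-:4][N+:9](C)=[CH2:6].c1ccc([C:8]#[CH:5])nc1>>COC(=O)[N:4]1[N:9](C)[CH2:6][C:8](c2ccccn2)=[CH:5]1`

`COC(=O)[N-:4][N+:9](C)=[CH2:6].CC(C)[C:8]#[CH:5]>>COC(=O)[N:4]1[N:9](C)[CH2:6][C:8](C(C)C)=[CH:5]1`

The two reactions drawn here belong to one class: read from left to right, each is a 1,3-dipolar cycloaddition of an azomethine imine to an alkyne.

The single change between the two structures is the group on C8 of the alkyne: the 2-pyridyl member has there a six-membered ring holding one nitrogen, joined through the ring carbon next to that nitrogen, and the isopropyl member has a branched three-carbon group, joined through its central carbon. Everything else in the two drawings is the same. The azomethine imine is a chain of three atoms. N4 bears a formal negative charge and a methoxycarbonyl group, N9 bears a formal positive charge and a methyl group, and C6 is a methylene carbon double-bonded to N9. The alkyne is terminal: C5 carries a hydrogen and is triple-bonded to C8.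

In both reactions two new bonds form, C6-C8 and N4-C5, and no atom or group leaves. C6-N9 drops to a single bond. C8-C5 drops to a double bond. The varied group thus stands directly on C8, an atom that gains a bond, and next to C5, the other atom that gains one.

Each product is a five-membered ring holding two adjacent nitrogens and three carbons. Its ring atoms run N4, N9, C6, C8, C5, with the double bond between C8 and C5. The methoxycarbonyl group stays on N4, the methyl group on N9, and the varied group on C8.

The energies at both levels rest on the geometries optimised at B3LYP-D3(BJ)/def2-SVP; the numbers compared are electronic energies in the gas phase; no lower barrier is named where the two lie within 1.0 kcal/mol; for either member a barrier is the height above the separated molecules.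

At M06-2X/def2-TZVP, the 2-pyridyl member has a barrier of 7.1 kcal/mol and the isopropyl member one of 9.1 kcal/mol, a gap of 2.0 kcal/mol with the 2-pyridyl member as the lower.

At ωB97M-V/def2-TZVP the calculation gives 5.9 kcal/mol for the 2-pyridyl member and 7.9 kcal/mol for the isopropyl member: the two lie 2.0 kcal/mol apart, and the 2-pyridyl member has the lower barrier.

With the change of level the 2-pyridyl member's barrier moves by -1.2 kcal/mol and the isopropyl member's by -1.2 kcal/mol: taken as the isopropyl member's barrier less the 2-pyridyl member's, the gap is +2.0 kcal/mol before the change and after, the same to the tenth.

Taking the counted pairs of the class together, 158 pairs of 167 reactions, the same change of level moves a barrier by 1.0 kcal/mol in the median and a pair's gap by 0.2 kcal/mol, sizes without sign; eight of ten gaps move by 0.3 kcal/mol or less; where the gap is called at M06-2X/def2-TZVP, in 119 pairs, the order holds at ωB97M-V/def2-TZVP in 119, turns in none and is too close to call in none; this pair is among those counted.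

When a further pair of the class is taken up, what the gap is at M06-2X/def2-TZVP serves as the estimate at ωB97M-V/def2-TZVP, and eight of ten stay within 0.3 kcal/mol of that; a single barrier is another matter: its median move, 1.0 kcal/mol, is at least twice the gap's, 0.2 kcal/mol; the 0.3 kcal/mol comes from the spread of the gaps' moves and says nothing of the error of either level.

With 0.0 kcal/mol, the move of this pair's gap lies within the allowance of 0.3 kcal/mol; the 2-pyridyl member has the lower barrier at M06-2X/def2-TZVP and at ωB97M-V/def2-TZVP alike: the order holds.

How often such an estimate holds was counted on some computed cases of the class; for further cases it may hold less often.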